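`COC(=O)[CH:8]=[N+:1]=[N-:5].COC[CH:7]=[CH2:6]`

Student: When the diazo ester meets the allyl ether, what do the two new bonds look like along the way, and how high is the climb?

Start with the ring in which everything happens. The reacting atoms are C8, N1 and N5 of the diazo compound `COC(=O)[CH:8]=[N+:1]=[N-:5]` and C6 and C7 of the alkene `COC[CH:7]=[CH2:6]`, and at the transition state these five atoms form a ring. C8 carries the methyl ester group and is joined to N1, which bears the formal positive charge; N5, at the end of the chain, bears the formal negative charge. In the alkene, C6 is the methylene end and C7 carries the methoxymethyl group. The whole change is written `COC(=O)[CH:8]=[N+:1]=[N-:5].COC[CH:7]=[CH2:6]>>COC[C@H:7]1[N:5]=[N:1][C@@H:8](C(=O)OC)[CH2:6]1`.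

Now read off the bonds. C8-C6 forms, and N5-C7 forms, which closes the ring of the product `COC[C@@H:7]1[CH2:6][C@H:8](C(=O)OC)[N:1]=[N:5]1`. C8-N1 drops to a single bond. C6-C7 drops to a single bond as well. In the product the only double bond left in the ring lies between the two nitrogen atoms.

That leaves several things open. Does the path have a halt on the way? Where on it does the transition state lie? How do the two new bonds compare there? And how high is the barrier?

Two conventions are needed for the walk along the path. On the bonding side, charges are IAO charges and bond orders are Wiberg bond orders in the IAO basis. On the energy side, energies are given in electronic energy at B3LYP-D3(BJ)/def2-SVP in the gas phase, unless something else is named, and a barrier is counted from the complex of the two partners.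

As to the form of the path, the path has a single stage. Walk it from the reactant end and keep your eye on the two gaps that must close, one at C8 and one at N5. In the calculation, 25% into the stretch of the path in which the bonds change, the electronic energy at B3LYP-D3(BJ)/def2-SVP in the gas phase stands at 17.1 kcal/mol above the complex of the two partners; C8-C6 is 2.38 Å long (bond order 0.19), N5-C7 is 2.35 Å long (0.17).

Next, look for the top. The computed path shows that the transition state lies at 40% of the stretch of the path in which the bonds change, and judged by how far the bond changes have come, the transition state is early. For the two new bonds at that place, C8-C6 and N5-C7 are about equally far along at the transition state.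

You can also ask each bond separately where its midpoint falls. For the carbon-carbon bond, C8-C6 reaches half of its change at 48% of the stretch of the path in which the bonds change. For the nitrogen-carbon bond, N5-C7 reaches half of its change at 52% of that stretch.

Beyond the top, look again at the same two gaps and at what remains of the energy. On the product side, 74% into the stretch of the path in which the bonds change, the electronic energy at B3LYP-D3(BJ)/def2-SVP in the gas phase stands at 2.9 kcal/mol above the complex of the two partners; C8-C6 is 1.78 Å long (bond order 0.83), N5-C7 is 1.91 Å long (0.72).

Last comes your question about the height. The path's own level yields a barrier in electronic energy above the complex of the two partners at B3LYP-D3(BJ)/def2-SVP in the gas phase that comes to 19.6 kcal/mol. A second energy evaluated on the same geometries yields a barrier in electronic energy above the complex of the two partners at ωB97M-V/def2-TZVP//B3LYP-D3(BJ)/def2-SVP in the gas phase that comes to 22.2 kcal/mol.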